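`CCC/[C:5](C)=[S+:6]/[O-:1].C[C:2]#[C:7]c1ncco1`

Start with what sits on the reacting atoms: you can read all of it from the drawings. What does C5 carry in `CCC/[C:5](C)=[S+:6]/[O-:1]`? It carries a methyl group and a propyl group, and it is double-bonded to S6, which holds a positive formal charge and is joined to O1, the atom with the negative formal charge. Now turn to `C[C:2]#[C:7]c1ncco1`. Here you find a triple bond between C2 and C7: C2 carries a methyl group, and C7 carries an oxazole ring, attached through the ring carbon that stands between the ring nitrogen and the ring oxygen. Put the two molecules side by side and you have the reaction as drawn: `CCC/[C:5](C)=[S+:6]/[O-:1].C[C:2]#[C:7]c1ncco1>>CCC[C@:5]1(C)[S:6][O:1][C:2](C)=[C:7]1c1ncco1`. As drawn, from left to right, this step is a 1,3-dipolar cycloaddition of a sulfine (a thiocarbonyl oxide) to an alkyne. This sulfine has two forms, and this step starts from the one with the larger group on carbon across from the oxygen; its barrier and reaction energy count from that form alone. Which bonds must change? You draw two new bonds: C5-C7 forms, joining the sulfine carbon to the alkyne carbon with the oxazole ring, and O1-C2 forms, joining the oxygen to the alkyne carbon with the methyl group. C5-S6 drops to a single bond. C7-C2, triple in the alkyne, is a double bond in the product. What do you get? The product `CCC[C@:5]1(C)[S:6][O:1][C:2](C)=[C:7]1c1ncco1` has a new five-membered ring, with sulfur and oxygen bonded to each other in it. C5 is now a stereocentre, bearing S6 and C7 beside its methyl and propyl groups, and S6 and O1 carry no formal charge. Gas phase, electronic energies, barriers from the complex of the two partners; the geometries come from B3LYP-D3(BJ)/def2-SVP. From B3LYP/def2-SVP to B3LYP-D3(BJ)/def2-SVP this step's barrier goes from 24.2 kcal/mol to 21.8 kcal/mol: by -2.4 kcal/mol. That move has a median of -2.9 kcal/mol in its class (50 steps computed alike) and runs from -4.0 kcal/mol to -1.4 kcal/mol in eight of ten: this step lies inside that span. For a next step of this class computed alike, add the class's median to its barrier at B3LYP/def2-SVP and allow 1.5 kcal/mol either way for the barrier at B3LYP-D3(BJ)/def2-SVP: it held in eight of ten or more of these steps. Left as it stands, this step's 24.2 kcal/mol at B3LYP/def2-SVP lies 2.4 kcal/mol from its barrier at B3LYP-D3(BJ)/def2-SVP; the class's median added gives a sum of 21.3 kcal/mol, 0.5 kcal/mol away: within the allowance. This step is itself among the 50 steps counted.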